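We have this step on the board: `N/[CH:6]=[N:8]/[CH2:4][OH:2]>>N[CH:6]([N:8]=[CH2:4])[OH:2]`. Read the left side with us. C6 carries an amino group and one hydrogen, and a double bond joins it to N8. N8 carries C4, a methylene carbon, and C4 holds the hydroxyl oxygen O2. The oxygen has no bond to C6. On the right side, C6 still carries its amino group and its hydrogen, and it now holds O2 as well. N8 stands between C6 and C4, and a double bond joins N8 to C4, which is left as a bare methylene end.

So the hydroxyl group changes carbons. Reading the two sides against each other, C6-O2 forms and C4-O2 breaks in the same step, C6-N8 drops to a single bond, and C4-N8 rises to a double bond. At the saddle point the reacting atoms C6, N8, C4 and O2 form a ring of four atoms.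

We leave three questions open. How high is that saddle point above the reactant end? What separates the two ends of the path? And how far do those two numbers differ from level to level?

The saddle point and the minima on both sides were optimised at B3LYP-D3(BJ)/def2-SVP, and every other level here is a single point on those structures. The level is B3LYP-D3(BJ)/def2-SVP in the gas phase and the energies are given in electronic energy, unless something else is named; a barrier is counted from the minimum at the reactant end of the path. For the climb to the saddle point the calculation gives a barrier of 58.9 kcal/mol in electronic energy above the minimum at the reactant end of the path at B3LYP-D3(BJ)/def2-SVP in the gas phase. For the second question we write down a reaction energy in electronic energy between the minima at the two ends of the path at B3LYP-D3(BJ)/def2-SVP in the gas phase that comes to 10.3 kcal/mol.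

The board then carries a barrier of 59.8 kcal/mol in electronic energy above the minimum at the reactant end of the path at B3LYP/def2-SVP//B3LYP-D3(BJ)/def2-SVP in the gas phase. Beside it we write a reaction energy in electronic energy between the minima at the two ends of the path at B3LYP/def2-SVP//B3LYP-D3(BJ)/def2-SVP in the gas phase that comes to 11.0 kcal/mol. At B3LYP-D3(BJ)/def2-SVP, in electronic energy, the D3(BJ) dispersion term moves the barrier, counted from the minimum at the reactant end of the path, by 0.9 kcal/mol, which counts as about the same.

Next, on the same structures, we write a barrier of 64.4 kcal/mol in electronic energy above the minimum at the reactant end of the path at M06-2X/def2-TZVP//B3LYP-D3(BJ)/def2-SVP in the gas phase. Set against B3LYP-D3(BJ)/def2-SVP, M06-2X/def2-TZVP//B3LYP-D3(BJ)/def2-SVP raises the barrier, counted from the minimum at the reactant end of the path, by 5.5 kcal/mol, both in electronic energy in the gas phase. The two ends of the path give a reaction energy in electronic energy between the minima at the two ends of the path at M06-2X/def2-TZVP//B3LYP-D3(BJ)/def2-SVP in the gas phase that comes to 9.7 kcal/mol.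

Last on our list, again on those structures, the saddle point carries a barrier of 59.9 kcal/mol in electronic energy above the minimum at the reactant end of the path at ωB97M-V/def2-TZVP//B3LYP-D3(BJ)/def2-SVP in the gas phase. And for the two ends, the calculation has a reaction energy in electronic energy between the minima at the two ends of the path at ωB97M-V/def2-TZVP//B3LYP-D3(BJ)/def2-SVP in the gas phase that comes to 9.4 kcal/mol.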